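The reactant is a five-membered ring of two carbons and three nitrogens that carries a carbonyl oxygen on one ring carbon; the product is an open chain ending in a formyl group at one end and an imine nitrogen at the other. The labelled reaction is `O=[c:5]1[nH:9][n:7][cH:2][nH:6]1>>[H]/[N:6]=[CH:2]/[N:7]=[N:9]\[CH:5]=O`. As drawn, C5-H9 forms, while N9-H9 and C5-N6 break.

Reactant end of the path, transition state, product end: in that order, the named atoms' IAO charges, at B3LYP-D3(BJ)/def2-SVP, in e: H9 0.30, 0.15, 0.12; N9 -0.21, -0.11, -0.07; C5 0.46, 0.31, 0.30; N6 -0.31, -0.25, -0.40; C2 0.05, 0.11, 0.11; N7 -0.23, -0.17, -0.08.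

C5 is the carbonyl carbon of the ring, and H9 is the hydrogen that sits on the ring nitrogen beside it; among the named atoms C5 and H9 have become more negative on the way to the transition state, by 0.15 e and 0.15 e, more than any other. N9 is that ring nitrogen, bonded in the drawing to the carbonyl carbon, to H9 and to the neighbouring nitrogen N7, and the largest shift toward positive charge among the named atoms on the way to the transition state is N9's: 0.10 e.

Once more in the order reactant end of the path, transition state, product end, the bonds that change have these Wiberg orders (IAO basis, at B3LYP-D3(BJ)/def2-SVP): C5-H9 0.00, 0.65, 0.88; N9-H9 0.89, 0.14, 0.01; C5-N6 1.07, 0.74, 0.04; N7-N9 1.12, 1.63, 1.93; N6-C2 1.18, 1.56, 1.94; C2-N7 1.69, 1.27, 1.03.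

The N9-H9 bond joins the migrating hydrogen to its ring nitrogen, and the C5-N6 bond joins the carbonyl carbon to the other nitrogen that bears a hydrogen in the ring. In the calculation, of the bonds that form or break, N9-H9, which breaks, has come furthest at the transition state, 84% of its change in bond order, and C5-N6, which breaks, least, 32%.

Added up over the changing bonds that end at one atom, the Wiberg orders at the reactant end of the path, at the transition state and at the product end come to: C5 (C5-H9 and C5-N6): 1.07, 1.39, 0.92, highest at the transition state; H9 (C5-H9 and N9-H9): 0.89, 0.79, 0.89, lowest at the transition state; N9 (N9-H9 and N7-N9): 2.01, 1.77, 1.94, lowest at the transition state.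

For the passage of H9 to the carbonyl carbon with opening of the ring, the computed path has a barrier of 84.5 kcal/mol in electronic energy above the minimum at the reactant end of the path at ωB97M-V/def2-TZVP//B3LYP-D3(BJ)/def2-SVP in the gas phase.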